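A hydrogen on one side, an ethyl group and a methyl ester on the other: these are the groups at the reacting atoms of `[CH:8]#[N+:5][O-:1].CC[C:7]#[C:4]C(=O)OC>>CC[c:7]1[o:1][n:5][cH:8][c:4]1C(=O)OC`. As drawn, from left to right, this step is a 1,3-dipolar cycloaddition of a nitrile oxide to an alkyne. The nitrile oxide `[CH:8]#[N+:5][O-:1]` is a chain of three heavy atoms: C8 bears one hydrogen and a triple bond to N5, N5 carries the formal positive charge, and O1, at the far end, carries the formal negative charge. The alkyne `CC[C:7]#[C:4]C(=O)OC` is internal, with two different ends: C7 bears the ethyl group, and C4 bears the methyl ester through its carbonyl carbon. The product `CC[c:7]1[o:1][n:5][cH:8][c:4]1C(=O)OC` is an isoxazole, a ring of five atoms with O1 and N5 adjacent, and it is uncharged as drawn. It holds every atom of the two reactants. The triple bonds of both reactants are gone from it: C8 and N5 remain neighbours as ring atoms, as do C4 and C7. Two bonds are new on the product side: C8-C4 forms between the hydrogen-bearing end of the nitrile oxide and the ester-bearing alkyne carbon, and O1-C7 forms between the oxygen and the ethyl-bearing alkyne carbon. A reaction energy is the difference between the separate, relaxed molecules of the two sides; the energies are electronic, in the gas phase; both levels are run on one set of geometries, from B3LYP-D3(BJ)/def2-SVP. This step's reaction energy reads -88.7 kcal/mol at B3LYP-D3(BJ)/def2-SVP and -82.6 kcal/mol at B3LYP-D3(BJ)/def2-TZVP: the reaction energy shifts by +6.1 kcal/mol. In this class, with 231 steps counted, the median shift is +6.5 kcal/mol, with eight of ten between +5.4 kcal/mol and +7.7 kcal/mol; this step, one of those counted, lies inside that span. On a further step of the class, the reaction energy at B3LYP-D3(BJ)/def2-TZVP is estimated as the one at B3LYP-D3(BJ)/def2-SVP plus 6.5 kcal/mol, allowing 1.2 kcal/mol (how far that span reaches from its median); the margin is on the shift between the two levels alone, not on how accurate either level is. Applied to this step, the rule turns -88.7 kcal/mol into -82.2 kcal/mol (plus 6.5 kcal/mol), where B3LYP-D3(BJ)/def2-TZVP gives -82.6 kcal/mol, a gap of 0.4 kcal/mol, inside the margin.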